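`C/C(c1ccccn1)=[C:9]1\[CH2:1][C:3](=O)[O:7]1`

I start at C9. It carries the ring oxygen O7, and it has a double bond to an outer carbon bearing a methyl group and a pyridyl group. Next to C9 sits C1, a methylene. C1 leads on to the carbonyl carbon C3, and O7 joins C3 back to C9. The reactant holds a four-membered ring. I write the step out: `C/C(c1ccccn1)=[C:9]1\[CH2:1][C:3](=O)[O:7]1>>CC(c1ccccn1)=[C:9]=[CH2:1].O=[C:3]=[O:7]`. The step drawn here, read from left to right, is a loss of carbon dioxide from a 4-alkylidene beta-lactone to an allene.

Which bonds have to change? C1-C3 breaks and O7-C9 breaks. C1-C9 rises to a double bond. C3-O7 rises to a double bond. I commit to that list and move on to the energy.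

The forecaster reasoned that opening the four-membered ring would release energy. It reasoned that a second carbon-oxygen double bond in carbon dioxide would add to that gain. The allene should cost something, but the forecaster judged that this cost would be outweighed. The step was expected to run clearly downhill. For the climb, the forecaster reasoned that the vinylic bond O7-C9 would be stronger and reluctant to break. It argued that the methyl and pyridyl groups could stabilize partial positive character at C9 as that bond lengthened. The forecaster concluded that these two effects would balance.

Now I need numbers, and I fix their ground once: unless something else is named, an energy here is an electronic energy at ωB97M-V/def2-TZVP on geometries from B3LYP-D3(BJ)/def2-SVP in the gas phase, and a barrier is counted from the reactant at its lowest located minimum. For the climb to the saddle point, the calculation gives a barrier in electronic energy above the reactant at its lowest located minimum at ωB97M-V/def2-TZVP//B3LYP-D3(BJ)/def2-SVP in the gas phase that comes to 52.1 kcal/mol. The blind forecast of 29.0 kcal/mol for the barrier in electronic energy above the reactant at its lowest located minimum at ωB97M-V/def2-TZVP//B3LYP-D3(BJ)/def2-SVP in the gas phase lies 23.1 kcal/mol under the calculated value.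

I keep the structures and change only the method. Keeping the structures of the saddle point and of the minima on both sides as B3LYP-D3(BJ)/def2-SVP gave them, the barrier in electronic energy above the reactant at its lowest located minimum in the gas phase is 47.8 kcal/mol at B3LYP-D3(BJ)/def2-SVP, 47.5 kcal/mol at B3LYP/6-31G(d), 44.2 kcal/mol at B3LYP-D3(BJ)/def2-TZVP, 55.2 kcal/mol at ωB97X-D/def2-SVP and 52.1 kcal/mol at ωB97M-V/def2-TZVP. I take the shifts one at a time. In electronic energy in the gas phase, the change from B3LYP-D3(BJ)/def2-SVP to B3LYP/6-31G(d)//B3LYP-D3(BJ)/def2-SVP moves the barrier, counted from the reactant at its lowest located minimum, by 0.3 kcal/mol, which counts as about the same. Next, in electronic energy in the gas phase, the change from B3LYP-D3(BJ)/def2-SVP to B3LYP-D3(BJ)/def2-TZVP//B3LYP-D3(BJ)/def2-SVP lowers the barrier, counted from the reactant at its lowest located minimum, by 3.6 kcal/mol. The third one I note as well: in electronic energy in the gas phase, the change from B3LYP-D3(BJ)/def2-SVP to ωB97X-D/def2-SVP//B3LYP-D3(BJ)/def2-SVP raises the barrier, counted from the reactant at its lowest located minimum, by 7.4 kcal/mol.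

Last, I ask where the step leads. The geometry's own method yields a -2.2 kcal/mol reaction energy in electronic energy between the minima at the two ends of the path at B3LYP-D3(BJ)/def2-SVP in the gas phase. My reference method yields a -1.1 kcal/mol reaction energy in electronic energy between the minima at the two ends of the path at ωB97M-V/def2-TZVP//B3LYP-D3(BJ)/def2-SVP in the gas phase. The products apart show a 0.8 kcal/mol reaction energy in electronic energy between the separate, relaxed molecules of the two sides at ωB97M-V/def2-TZVP//B3LYP-D3(BJ)/def2-SVP in the gas phase. The blind forecast of -17.0 kcal/mol for the reaction energy in electronic energy between the separate, relaxed molecules of the two sides at ωB97M-V/def2-TZVP//B3LYP-D3(BJ)/def2-SVP in the gas phase lies 17.8 kcal/mol under the calculated value.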